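`CC(C)c1cc[c:1](-[c:3]2[n:7][o:4][c:2](=O)[o:5]2)cn1`

Look at the left-hand side first. A pyridine ring carries an isopropyl group, and at C1 it carries a five-membered ring through C3. That ring holds C3, N7, O4, C2 and O5: N7 and O5 sit on C3, N7 is joined to O4, and C2 is a carbonyl carbon between O4 and O5. The step as drawn is `CC(C)c1cc[c:1](-[c:3]2[n:7][o:4][c:2](=O)[o:5]2)cn1>>CC(C)c1cc[c:1]([N:7]=[C:3]=[O:5])cn1.O=[C:2]=[O:4]`. The step drawn here, read from left to right, is a loss of carbon dioxide from a dioxazolone to an isocyanate (the Lossen type). Three bonds break, C1-C3, N7-O4 and C2-O5, and one forms, C1-N7. The pyridine ring thus moves from C3 to N7. C3 stays bonded to N7 and O5 in the isocyanate, and C2 goes off with O4 and its carbonyl oxygen as carbon dioxide.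

From these structures one would expect the barrier to hang on the weak oxygen-nitrogen bond and on what the ring would give up as carbon dioxide departs. The forecaster judged the pyridine ring somewhat electron-poor, and it reasoned that the ring should migrate a little less eagerly for that reason. The forecaster reasoned that carbon dioxide and the isocyanate would be strongly bound products. It thought that only a weakly bonded ring would be sacrificed, and it expected a strongly downhill step.

Barriers are counted from the reactant at its lowest located minimum; unless something else is named they are given in electronic energy, in the gas phase, at ωB97M-V/def2-TZVP//B3LYP-D3(BJ)/def2-SVP. The calculation gives this step a barrier in electronic energy above the reactant at its lowest located minimum at ωB97M-V/def2-TZVP//B3LYP-D3(BJ)/def2-SVP in the gas phase that comes to 45.3 kcal/mol. The blind forecast of 36.0 kcal/mol for the barrier in electronic energy above the reactant at its lowest located minimum at ωB97M-V/def2-TZVP//B3LYP-D3(BJ)/def2-SVP in the gas phase was 9.3 kcal/mol too low.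

Now the other kinds of energy for the same saddle point. With zero-point energy included, the step shows a barrier in electronic energy with zero-point energy above the reactant at its lowest located minimum at ωB97M-V/def2-TZVP//B3LYP-D3(BJ)/def2-SVP in the gas phase that comes to 42.2 kcal/mol. Enthalpy brings a barrier in enthalpy above the reactant at its lowest located minimum at ωB97M-V/def2-TZVP//B3LYP-D3(BJ)/def2-SVP in the gas phase that comes to 42.8 kcal/mol. Harmonic vibrations give a barrier in free energy (harmonic, 1 atm) above the reactant at its lowest located minimum at ωB97M-V/def2-TZVP//B3LYP-D3(BJ)/def2-SVP in the gas phase that comes to 41.1 kcal/mol. The treatment of low modes after Grimme gives each vibration an entropy between that of a harmonic oscillator and that of a free rotor, closer to the rotor the softer the vibration, while zero-point energy and enthalpy stay harmonic. That treatment gives a barrier in free energy (low modes after Grimme, 1 atm) above the reactant at its lowest located minimum at ωB97M-V/def2-TZVP//B3LYP-D3(BJ)/def2-SVP in the gas phase that comes to 41.5 kcal/mol. On the molar standard state, the harmonic treatment shows a barrier in free energy (harmonic, 1 M) above the reactant at its lowest located minimum at ωB97M-V/def2-TZVP//B3LYP-D3(BJ)/def2-SVP in the gas phase that comes to 41.1 kcal/mol. The Grimme treatment on that standard state shows a barrier in free energy (low modes after Grimme, 1 M) above the reactant at its lowest located minimum at ωB97M-V/def2-TZVP//B3LYP-D3(BJ)/def2-SVP in the gas phase that comes to 41.5 kcal/mol.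

The path also begins at a minimum of its own, and from that starting point comes a barrier in electronic energy above the minimum at the reactant end of the path at ωB97M-V/def2-TZVP//B3LYP-D3(BJ)/def2-SVP in the gas phase that comes to 44.5 kcal/mol.

On where the step leads, the blind forecast of -60.0 kcal/mol for the reaction energy in electronic energy between the separate, relaxed molecules of the two sides at ωB97M-V/def2-TZVP//B3LYP-D3(BJ)/def2-SVP in the gas phase was 22.2 kcal/mol too low. The path has a reaction energy in electronic energy between the minima at the two ends of the path at ωB97M-V/def2-TZVP//B3LYP-D3(BJ)/def2-SVP in the gas phase that comes to -40.6 kcal/mol. The geometry method has a reaction energy in electronic energy between the minima at the two ends of the path at B3LYP-D3(BJ)/def2-SVP in the gas phase that comes to -45.9 kcal/mol. The separated products give a reaction energy in electronic energy between the separate, relaxed molecules of the two sides at ωB97M-V/def2-TZVP//B3LYP-D3(BJ)/def2-SVP in the gas phase that comes to -37.8 kcal/mol.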